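Student: which number do people mean when they quote the barrier of this rearrangement?

Start with the structures as drawn. The reactant is `C[C:1](=[CH2:9])[O:3][CH2:2]/[CH:6]=[CH:8]/C#N`. C1 bears a methyl group and is joined to the methylene end C9 and to the ether oxygen O3. C8 bears the cyano group. In the step C9-C8 forms and O3-C2 breaks. C1-O3 rises to a double bond and C2-C6 rises to a double bond. C9-C1 drops to a single bond and C6-C8 drops to a single bond. The product is `C[C:1]([CH2:9][C@H:8](C#N)[CH:6]=[CH2:2])=[O:3]`. At the transition state the reacting atoms form a ring of six atoms, a chair.

The forecaster reasoned that the cyano group would let C8 accept C9 more readily, mistaking C8 for the alkene's electrophilic end, which in this unsaturated nitrile is the far carbon, C6. It reasoned also that the methyl group would stabilise the developing carbonyl. The barrier was therefore expected to sit somewhat under that of an unsubstituted parent ether. For the reaction energy the forecaster argued that the new ketone carbonyl would pay for the step, while it thought that the cyano group would give up its conjugation with an alkene at some cost.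

A convention comes before any energy: unless something else is named, an energy here is an electronic energy at ωB97M-V/def2-TZVP on geometries from B3LYP-D3(BJ)/def2-SVP in the gas phase, and a barrier is counted from the reactant at its lowest located minimum. For the saddle point the calculation finds a barrier of 35.0 kcal/mol in electronic energy above the reactant at its lowest located minimum at ωB97M-V/def2-TZVP//B3LYP-D3(BJ)/def2-SVP in the gas phase. On the height of the climb, the blind forecast of 26.0 kcal/mol for the barrier in electronic energy above the reactant at its lowest located minimum at ωB97M-V/def2-TZVP//B3LYP-D3(BJ)/def2-SVP in the gas phase lies 9.0 kcal/mol under the calculated value. The blind forecast of -18.0 kcal/mol for the reaction energy in electronic energy between the separate, relaxed molecules of the two sides at ωB97M-V/def2-TZVP//B3LYP-D3(BJ)/def2-SVP in the gas phase lies 0.4 kcal/mol under the calculated value and counts as a hit.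

Now change the kind of energy and keep all else. With zero-point energy, going from electronic energy to electronic energy with zero-point energy at B3LYP-D3(BJ)/def2-SVP in the gas phase lowers the barrier, counted from the reactant at its lowest located minimum, by 1.4 kcal/mol. The enthalpy of activation is the difference in enthalpy between the transition state and the reactant, thermal terms included. Here going from electronic energy to enthalpy at B3LYP-D3(BJ)/def2-SVP in the gas phase lowers the barrier, counted from the reactant at its lowest located minimum, by 1.7 kcal/mol. For the free energy, going from electronic energy to free energy (harmonic, 1 atm) at B3LYP-D3(BJ)/def2-SVP in the gas phase moves the barrier, counted from the reactant at its lowest located minimum, by 0.4 kcal/mol, which counts as about the same. With the low modes treated specially, the result is a barrier of 34.2 kcal/mol in free energy (low modes after Grimme, 1 M) above the reactant at its lowest located minimum at ωB97M-V/def2-TZVP//B3LYP-D3(BJ)/def2-SVP in the gas phase.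

Next keep the geometries and change the level: the barrier in electronic energy above the reactant at its lowest located minimum in the gas phase, always with the saddle point and the minima on both sides as optimised at B3LYP-D3(BJ)/def2-SVP, comes to 29.5 kcal/mol at B3LYP-D3(BJ)/def2-SVP, 31.3 kcal/mol at B3LYP/6-31G(d), 27.3 kcal/mol at B3LYP-D3(BJ)/6-31G(d), 36.6 kcal/mol at ωB97X-D/def2-SVP and 35.0 kcal/mol at ωB97M-V/def2-TZVP. Against the geometry's own level, going from B3LYP-D3(BJ)/def2-SVP to B3LYP/6-31G(d)//B3LYP-D3(BJ)/def2-SVP, in electronic energy in the gas phase, raises the barrier, counted from the reactant at its lowest located minimum, by 1.8 kcal/mol. Then going from B3LYP-D3(BJ)/def2-SVP to B3LYP-D3(BJ)/6-31G(d)//B3LYP-D3(BJ)/def2-SVP, in electronic energy in the gas phase, lowers the barrier, counted from the reactant at its lowest located minimum, by 2.2 kcal/mol. Finally, going from B3LYP-D3(BJ)/def2-SVP to ωB97X-D/def2-SVP//B3LYP-D3(BJ)/def2-SVP, in electronic energy in the gas phase, raises the barrier, counted from the reactant at its lowest located minimum, by 7.0 kcal/mol.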